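For the step `c1c(ccc([c:8]1)N(C(c1nc2c(s1)ccc(Cl)c2)=O)C[CH:4]=[CH2:1])Cl>>[CH2:1]1[CH:4]CN(C(c2sc3c(n2)cc(Cl)cc3)=O)c2[c:8]1cc(Cl)cc2`, how far apart are C1 and C8 at the transition state, and how large is the barrier?

The class of the step comes first. What happens here is an attack of an aryl radical on an allyl group that makes a six-membered ring.

In the reactant, C8 is the radical centre on the chlorine-bearing benzene ring, and it stands next to the ring carbon that carries the amide nitrogen. The same nitrogen bears the allyl group, with C1 as its terminal methylene carbon and C4 as its inner carbon, and the carbonyl group that links it to the fused ring with sulfur. In the product, C1 is bonded to C8, and the new ring holds the nitrogen, its methylene carbon, C4, C1, C8 and the neighbouring ring carbon. C1-C8 forms, C1-C4 becomes single, and no bond breaks as drawn. The radical centre of the product is C4.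

What do the two changing bonds look like at the saddle point? The transition state shows a C1-C8 separation of 2.34 Å at the saddle beside C1-C4 measuring 1.34 Å at the saddle point. The two sides of the step frame these values with a C1-C4 distance of 1.32 Å at the reactant end of the path, a C1-C4 distance of 1.49 Å at the product end and a C1-C8 distance of 1.51 Å at the product end.

How large is the barrier, and where does the step finish? A neural network potential named OrbMol v2 supplied the energies and structures. For the energies, the scale is gas-phase electronic energy, from the path's first minimum. The computation returns a barrier of 4.4 kcal/mol. For the balance of the whole step, it has a reaction energy that comes to -40.2 kcal/mol between the minima at either end. The path was followed from a single initial conformer. The potential aims to copy ωB97M-V in def2-TZVPD.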